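I start with what is drawn. The hydrogen member is `c1c[c:7]([N:8]=[N+:2]=[N-:6])[n:9]cn1>>c1c[c:7]2[n:8][n:2][n:6][n:9]2cn1`. The chloro member is `Clc1c[c:7]([N:8]=[N+:2]=[N-:6])[n:9]cn1>>Clc1c[c:7]2[n:8][n:2][n:6][n:9]2cn1`. C7 carries the azide group through N8, and the chain runs on to N2 and ends at N6. N9 is the ring nitrogen bonded to C7. So closing N9-N6 makes a ring. One bond forms: N9-N6. No bond breaks. The product has a new five-membered ring fused to the six-membered one.

Now the one change. A chlorine replaces a hydrogen on a ring carbon. I walk the ring from N9: a carbon, a nitrogen, then the carbon with the chloro group. The other way round I pass C7, a carbon, then the same carbon. So the group stands opposite N9 in the ring. It sits on no atom that gains a bond, and on no atom beside one.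

What would that do? The forecaster reasoned that N9 gives its lone pair to N6 in the closure. It reasoned that a chloro group pulls electron density out of the ring by induction. The forecaster reasoned that this pull would make N9 a poorer donor and push the barrier up. The forecaster expected the hydrogen member to have the lower barrier. The forecaster guessed a size for the gap as well.

Now the energies, and the convention behind them: barriers are counted from the reactant at its lowest located minimum; unless something else is named they are given in electronic energy, in the gas phase, at ωB97M-V/def2-TZVP//B3LYP-D3(BJ)/def2-SVP. The blind forecast that the hydrogen member would have the lower barrier holds: the barrier in electronic energy above the reactant at its lowest located minimum at ωB97M-V/def2-TZVP//B3LYP-D3(BJ)/def2-SVP in the gas phase for the hydrogen member, 20.6 kcal/mol, is lower than that for the chloro member, 21.7 kcal/mol. I write the difference down: the barrier in electronic energy above the reactant at its lowest located minimum at ωB97M-V/def2-TZVP//B3LYP-D3(BJ)/def2-SVP in the gas phase of the chloro member lies 1.1 kcal/mol above that of the hydrogen member. On its size, the blind forecast of 1.5 kcal/mol for the gap by which the hydrogen member would lie below the other, both barriers taken in electronic energy above the reactant at its lowest located minimum at ωB97M-V/def2-TZVP//B3LYP-D3(BJ)/def2-SVP in the gas phase, came out 0.4 kcal/mol too large, which counts as a hit.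

Next I go to the two transition states. I fix the terms: bond orders are Wiberg bond orders in the IAO basis and charges are IAO charges, at B3LYP-D3(BJ)/def2-SVP. The bond to ask about is the new one, N9-N6. I want its share of change and the charge at each of its ends. The two members are about the same in the share of its change in bond order that N9-N6 has made, the charge on N9 and the charge on N6, all at the transition state. I note that and move on.

Where does each step end? I set each product against its own reactant. The reaction energy in electronic energy between the separate, relaxed molecules of the two sides at ωB97M-V/def2-TZVP//B3LYP-D3(BJ)/def2-SVP in the gas phase for the chloro member, 1.5 kcal/mol, is higher than that for the hydrogen member, -1.1 kcal/mol.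

One check remains. How far does the difference between the members hang on the level? I put this pair of barriers beside the earlier pair. The barrier in electronic energy above the reactant at its lowest located minimum at B3LYP-D3(BJ)/def2-SVP in the gas phase for the chloro member, 22.3 kcal/mol, is higher than that for the hydrogen member, 21.0 kcal/mol.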